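How high is the barrier of `C[C:8]#[N+:4][O-:2].CO/[CH:5]=[CH:9]\C>>CO[C@@H:5]1[O:2][N:4]=[C:8](C)[C@@H:9]1C`, and how far does that figure vary from one calculation to the next?

Let me start with the bonds. C8-C9 and O2-C5 are the new ones: neither exists on the left of the arrow, and each exists on the right. C8-N4 is drawn as a triple bond on the left and as a double bond on the right. C9-C5 drops to a single bond. No atom leaves, and no group is lost.

Now read the two partners, one at a time. `C[C:8]#[N+:4][O-:2]` is a nitrile oxide, a chain of three heavy atoms, C8, N4 and O2, with a methyl group on C8. N4 bears a formal plus charge and O2 a formal minus charge. The chain ends at C8 on one side and at O2 on the other, and those two ends are the atoms that take on new partners.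

`C/[CH:9]=[CH:5]\OC` is an enol ether. Its double bond joins C5 and C9. C5 carries the methoxy group, C9 carries a methyl group, and the two groups stand on the same side of the double bond as drawn.

Pair the ends and the product appears. C8 is joined to C9 and O2 is joined to C5, so a ring closes. In `CO[C@@H:5]1[O:2][N:4]=[C:8](C)[C@@H:9]1C` that ring has five atoms as drawn, and going round it you meet O2, N4, C8, C9 and C5. The methoxy group is still on C5, and the methyl groups are still on C9 and C8. The formal charges are gone from N4 and O2.

C8-C9 and O2-C5 form in the same step, and at its saddle point the reacting atoms form a ring of five atoms.

Each number in a solvent rests on single points at the gas-phase geometries, in electronic energy at B3LYP-D3(BJ)/def2-SVP, and is set against the gas phase; the barrier is counted from the complex of the two partners; up to 0.5 kcal/mol counts as about the same.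

For this step, the calculation arrives at a barrier of 15.4 kcal/mol in the gas phase.

For acetonitrile, the conductor-like model lowers the barrier by 0.3 kcal/mol; SMD raises it by 0.1 kcal/mol: both count as about the same as in the gas phase.

For toluene, the conductor-like model lowers the barrier by 0.1 kcal/mol; SMD raises it by 0.6 kcal/mol: the first counts as about the same as in the gas phase.

Between the two solvents in the conductor-like model the barrier differs by 0.2 kcal/mol, which counts as about the same.

By charge is meant the IAO charge.

The labelled atoms are C8, N4 and O2 of the nitrile oxide and the doubly bonded carbons C5 and C9 of the enol ether: C8-C9 and O2-C5 form, C8-N4 goes from a triple to a double bond, and C9-C5 drops to a single bond.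

At the transition state the labelled atoms bear about as much charge, signs aside, as at the reactant end of the path.

Take 100 steps computed alike whose labelled atoms bear about as much charge, signs aside, at the transition state: acetonitrile in the conductor-like model lowers the barrier in 51 of them, leaves it about the same in 33 and raises it in 16; this step is among the 33 with about the same barrier; in SMD acetonitrile leaves this step's barrier about the same.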